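Student: How do I read this step from its structures, and what does the calculation make of its two sides?

Tutor: Start with the groups at the reacting atoms in the step as drawn: `C[N:7]=[N+:5]=[N-:4].CS(=O)(=O)[C:8]#[N:1]>>CS(=O)(=O)[c:8]1[n:7](C)[n:5][n:4][n:1]1`. As drawn, from left to right, this step is a 1,3-dipolar cycloaddition of an organic azide to a cyano group. The azide, `C[N:7]=[N+:5]=[N-:4]`, carries a methyl group on N7, at one end of its chain of three nitrogens. The other end of that chain, N4, bears the formal negative charge, and the central N5 bears the formal positive charge. The second molecule, `CS(=O)(=O)[C:8]#[N:1]`, carries a methylsulfonyl group on C8, joined through sulfur, and C8 is tied to N1 by a triple bond.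

On the right stands one molecule, `C[n:7]1[n:5][n:4][n:1][c:8]1S(C)(=O)=O`, a tetrazole: a five-membered ring of one carbon and four nitrogens, with no formal charge on any atom. Two bonds are new on this side. N7-C8 forms between the methyl-bearing end of the azide and the cyano carbon, and N4-N1 forms between the other end of the azide and the cyano nitrogen. No bond drawn on the left is gone from the right. C8-N1, a triple bond on the left, is a ring bond on the right, and N5-N4, a double bond on the left, is a ring bond as well. The methyl group and the methylsulfonyl group stand on neighbouring ring atoms, N7 and C8.

The two reaction energies told here are taken between the separate, relaxed molecules of the two sides, as the product side's energy less the reactant side's; in this class two molecules become one; everything here is at B3LYP-D3(BJ)/def2-SVP in the gas phase, the geometries and harmonic frequencies too. For this step the calculation gives a reaction energy of -43.8 kcal/mol in electronic energy and of -39.5 kcal/mol with zero-point energy: its correction is +4.3 kcal/mol. Joining two molecules into one turns part of their free motion into vibrations; each vibration holds zero-point energy even at absolute zero, and the product side carries more of that energy: the surplus is the correction. Across all classes, over 30,156 computed steps in which two molecules become one (none larger than 28 non-hydrogen atoms), the median correction is +4.5 kcal/mol, four in five from +3.4 kcal/mol to +5.6 kcal/mol; without a class to go by, the rule by the count of molecules gives the estimate: the electronic reaction energy plus 4.5 kcal/mol, with a margin of 1.1 kcal/mol. That margin comes from the classes counted, most of them cycloadditions, and holds less often outside them. Counting this class alone, 31 steps give a median correction of +4.0 kcal/mol, four in five between +3.8 kcal/mol and +4.3 kcal/mol; the step told here stands at the upper end of that range. For a further step of the class: add 4.0 kcal/mol to its electronic reaction energy to obtain the one with zero-point energy; margin 0.3 kcal/mol, that range's farthest reach from its median, which covers at least four in five of the counted steps; such a margin covers the correction alone and says nothing of how accurate either reaction energy is. For this step the count of molecules alone leads to -39.3 kcal/mol, the calculation to -39.5 kcal/mol: a gap of 0.2 kcal/mol, inside the count's margin of 1.1 kcal/mol. By the class's rule the estimate is -43.8 kcal/mol plus 4.0 kcal/mol, or -39.8 kcal/mol: a gap of 0.3 kcal/mol to the computed -39.5 kcal/mol, inside that rule's margin of 0.3 kcal/mol; of the two the rule by the count of molecules lands nearer.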